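Five atoms make up the ring in which the bonds change, and the drawn reaction names them: `[CH:7]#[N+:9][O-:5].FC(F)[C:6](C1CC1)=[O:4]>>FC(F)[C@:6]1(C2CC2)[O:5][N:9]=[CH:7][O:4]1`. C7, N9 and O5 belong to `[CH:7]#[N+:9][O-:5]`; C6 and O4 belong to the ketone `[O:4]=[C:6](C(F)F)C1CC1`. Two bonds form, C7-O4 and O5-C6, and they close the ring. The second member is drawn the same way: `Cl[C:7]#[N+:9][O-:5].FC(F)[C:6](C1CC1)=[O:4]>>FC(F)[C@@:6]1(C2CC2)[O:5][N:9]=[C:7](Cl)[O:4]1`.

What separates these two reactions? Only the group on C7: hydrogen in the hydrogen member, chloro in the chloro member. That group stands directly on a reacting atom, the carbon at one end of the new bond C7-O4. It stands on neither O5 nor C6, the two atoms of the other new bond.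

What does this one change do to the barrier? Unless something else is named, barriers are counted from the separated molecules and given in electronic energy, in the gas phase, at ωB97M-V/def2-TZVP//B3LYP-D3(BJ)/def2-SVP. From the hydrogen member to the chloro member the barrier in electronic energy above the separated molecules at ωB97M-V/def2-TZVP//B3LYP-D3(BJ)/def2-SVP in the gas phase goes down by 6.0 kcal/mol, from 15.0 kcal/mol to 9.0 kcal/mol.

What do the transition states look like? C7 carries the group that was changed. The bond to ask about next is C7-O4, and the question is its length. C7-O4 at the transition state of the chloro member, 1.99 Å, is longer than that bond at the transition state of the hydrogen member, 1.94 Å.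

And the other new bond, O5-C6, and the progress each new bond has made? Bond orders are Wiberg bond orders in the IAO basis, at B3LYP-D3(BJ)/def2-SVP. The two members are about the same in the O5-C6 distance, the share of its change in bond order that C7-O4 has made and the share of its change in bond order that O5-C6 has made, all at the transition state.

Inside each member, how do the two new bonds stand against each other? O5-C6 at the transition state of the hydrogen member, 2.16 Å, is longer than C7-O4, 1.94 Å, and at the transition state of the hydrogen member, C7-O4 and O5-C6 are about equally far along. In the other reaction, C7-O4 at the transition state of the chloro member, 1.99 Å, is shorter than O5-C6, 2.15 Å, and O5-C6 and C7-O4 are about equally far along at the transition state of the chloro member.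

Where on the path does the saddle point lie in each reaction? The transition state is early in both members.

Where does each reaction end? The product in both is a five-membered ring holding O5, N9, C7, O4 and C6. C7-N9 is drawn as a double bond there, and O4-C6 drops to a single bond. What is the energy of the whole step? The reaction energy in electronic energy between the separate, relaxed molecules of the two sides at ωB97M-V/def2-TZVP//B3LYP-D3(BJ)/def2-SVP in the gas phase for the hydrogen member, -37.9 kcal/mol, is higher than that for the chloro member, -46.8 kcal/mol.

One pair of barriers remains: the barrier in electronic energy above the separated molecules at B3LYP-D3(BJ)/def2-SVP in the gas phase for the chloro member, 6.5 kcal/mol, is lower than that for the hydrogen member, 12.6 kcal/mol.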